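The forecaster thought first of the lactone bridge across the six-membered carbocycle. The step as drawn is `CO[C:4]1=[C:11](C)[C@@H:5]2[O:2][C:6](=O)[C@@:3]1(F)[CH:9]=[CH:10]2>>O=[C:6]=[O:2].CO[c:4]1[c:3](F)[cH:9][cH:10][cH:5][c:11]1C`. As drawn, from left to right, this step is a retro-Diels-Alder loss of carbon dioxide from the bicyclic adduct of a 2-pyrone and an alkyne. In the reactant, C3 holds no hydrogen, and its four bonds go to fluorine, C4, C9 and the carbonyl carbon C6. C5 carries a hydrogen and is joined to C10, C11 and the ring oxygen O2, and O2 is bonded to C6. The bridge thus runs from C3 through C6 and O2 to C5. It closes a further six-membered ring: C3, C6, O2 and C5 with C4 and C11 on one side, or with C9 and C10 on the other. The methoxy group stands on C4 and the methyl group on C11, and these two carbons share a double bond. A second double bond joins C9 and C10. Two bonds break as drawn, C3-C6 and C5-O2. C6 and O2 leave with the carbonyl oxygen as carbon dioxide, and the six ring carbons remain as the benzene ring of the product, with the fluorine, methoxy and methyl groups in a row on C3, C4 and C11.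

The forecaster argued that the lengths at the saddle point would differ between the two bonds. The forecaster reasoned that the carbon-oxygen bond would be the weaker of the two. Stretching C5-O2 should build positive charge at C5, and the methoxy-bearing double bond next to that carbon should spread the charge well. The forecaster concluded that C5-O2 would stretch the further. Fluorine on C3 should disfavour carbanion-like character there and should give cation character only modest help. C3-C6 was expected to stretch less. The forecaster pictured a saddle point of central geometry. It reasoned that both bonds would be clearly stretched while the ring would still fall short of a finished benzene ring. The forecaster judged the loss of the bridge to be thermally accessible but not facile. The fluorine and the quaternary centre should lower the cost slightly.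

Three questions stand open after the structures: how long the two bonds are at the saddle point, how far along the path it lies and how high the barrier climbs. For the carbon-carbon bond of the bridge, the calculation places C3-C6 at 1.56 Å at the reactant end of the path and C3-C6 at 1.70 Å at the transition state. The forecast of 2.02 Å for C3-C6 came out 0.32 Å too long. The carbon-oxygen bond stands at the other end of the bridge, and the optimised structures have C5-O2 at 1.47 Å at the reactant end of the path and C5-O2 at 1.92 Å at the transition state. The forecast of 2.20 Å for C5-O2 came out 0.28 Å too long.

Bond orders give a second view of the same saddle point. By bond order is meant the Wiberg bond order in the IAO basis, by charge the IAO charge, at B3LYP-D3(BJ)/def2-SVP. The two breaking bonds carry a C3-C6 bond order of 0.69 at the transition state and a C5-O2 bond order of 0.46. In the ring, the two bonds drawn double in the reactant show a C9-C10 bond order of 1.78 and a C4-C11 bond order of 1.53. Three of the ring bonds drawn single show a C3-C9 bond order of 1.05, a C3-C4 bond order of 1.01 and a C10-C5 bond order of 1.12. Beside these stands a C5-C11 bond order of 1.20, and the departing fragment shows an O2-C6 bond order of 1.37. Charges on that fragment can be set side by side. The bridge oxygen appears as O2 with a charge of -0.34 e at the reactant end of the path and O2 with a charge of -0.41 e at the transition state. The carbonyl carbon appears as C6 with a charge of 0.50 e at the reactant end of the path and C6 with a charge of 0.50 e at the transition state.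

How far each breaking bond has come is the next question. C3-C6 has made 21% of its change in bond order, and C5-O2 has made 48% of its change in bond order. The two breaking bonds have made 35% of their change in bond order on average. The blind forecast that the transition state would be central does not hold: the saddle point is early. On the shape of the path, the path has a single stage.

The energies remain. What follows is free energy (low modes after Grimme, 1 M) at ωB97M-V/def2-TZVP on geometries from B3LYP-D3(BJ)/def2-SVP in the gas phase wherever nothing else is named, with each barrier counted from the minimum at the reactant end of the path. The whole step comes to a reaction energy of -53.0 kcal/mol in free energy (low modes after Grimme, 1 M) between the minima at the two ends of the path at ωB97M-V/def2-TZVP//B3LYP-D3(BJ)/def2-SVP in the gas phase. To reach the saddle point the reactant crosses a barrier in free energy (low modes after Grimme, 1 M) above the minimum at the reactant end of the path at ωB97M-V/def2-TZVP//B3LYP-D3(BJ)/def2-SVP in the gas phase that comes to 15.3 kcal/mol. The blind forecast of 27.0 kcal/mol for the barrier in free energy (low modes after Grimme, 1 M) above the minimum at the reactant end of the path at ωB97M-V/def2-TZVP//B3LYP-D3(BJ)/def2-SVP in the gas phase came out 11.7 kcal/mol too high.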